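`[H]/N=[C:8](\[N:5]=[C:4](\C)[CH:1]=O)[NH2:2]`

Which atoms form the ring in which the bonds change? At the saddle point the reacting atoms close a ring of six: C1, C4, N5, C8, N2 and H2. The starting molecule is `[H]/N=C(N)\N=C(\C)C=O`, with labels `[H]/N=[C:8](\[N:5]=[C:4](\C)[CH:1]=O)[NH2:2]`. C8 carries the amino nitrogen N2, which holds H2, and it is joined through N5 to C4. C4 bears a methyl group and the aldehyde carbon C1.

What has to happen for three fragments to come out of this chain? H2 leaves N2, so N2-H2 breaks, and C1-H2 forms. C4-C1 breaks, which frees C1 with its oxygen as `C=O`. C8-N5 breaks, which separates `C[C:4]#[N:5]` from `N=[C:8]=[NH:2]`. In the drawn structures C4-N5 gains triple-bond character and C8-N2 rises to a double bond. Three bonds break and one forms in the same step.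

How high is the saddle point of such a fragmentation, and how does the answer depend on the level at which it is asked? The saddle point and the minima on both sides were optimised at B3LYP-D3(BJ)/def2-SVP; every other level is a single point on those geometries. A convention comes before any energy: unless something else is named, an energy here is an electronic energy at B3LYP-D3(BJ)/def2-SVP in the gas phase, and a barrier is counted from the minimum at the reactant end of the path.

What does the geometry's own level say? For the climb the calculation finds a barrier in electronic energy above the minimum at the reactant end of the path at B3LYP-D3(BJ)/def2-SVP in the gas phase that comes to 80.3 kcal/mol. Between the two ends of the path it finds a reaction energy of 19.6 kcal/mol in electronic energy between the minima at the two ends of the path at B3LYP-D3(BJ)/def2-SVP in the gas phase.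

What comes out at the next level, with the same basis set? The single points yield a barrier in electronic energy above the minimum at the reactant end of the path at B3LYP/def2-SVP//B3LYP-D3(BJ)/def2-SVP in the gas phase that comes to 80.1 kcal/mol. As for the shift, in electronic energy in the gas phase, the change from B3LYP-D3(BJ)/def2-SVP to B3LYP/def2-SVP//B3LYP-D3(BJ)/def2-SVP moves the barrier, counted from the minimum at the reactant end of the path, by 0.2 kcal/mol, which counts as about the same. For the fragments against the starting molecule this level has a reaction energy of 15.7 kcal/mol in electronic energy between the minima at the two ends of the path at B3LYP/def2-SVP//B3LYP-D3(BJ)/def2-SVP in the gas phase.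

And the third level? Here the saddle point stands at a barrier in electronic energy above the minimum at the reactant end of the path at ωB97M-V/def2-TZVP//B3LYP-D3(BJ)/def2-SVP in the gas phase that comes to 85.1 kcal/mol. The two ends of the path are separated by a reaction energy of 17.4 kcal/mol in electronic energy between the minima at the two ends of the path at ωB97M-V/def2-TZVP//B3LYP-D3(BJ)/def2-SVP in the gas phase. Against the geometry's own level, in electronic energy in the gas phase, the change from B3LYP-D3(BJ)/def2-SVP to ωB97M-V/def2-TZVP//B3LYP-D3(BJ)/def2-SVP raises the barrier, counted from the minimum at the reactant end of the path, by 4.8 kcal/mol.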